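What does the barrier of this step come to, and what should I allow for on a next step of its class?

Let's begin with the drawing: `COC[N+:2](=[CH2:5])[B-:8](F)(F)[CH2:6]/[CH:3]=[CH:7]/C>>COC[N:2]([CH2:5][C@@H:7](C)[CH:3]=[CH2:6])[B:8](F)F`. N2 carries a methoxymethyl group, a double bond to the methylene carbon C5 and a single bond to B8, and it bears the formal positive charge. B8 bears the formal negative charge, two fluorines and the allyl chain, which starts at the methylene carbon C6. In that chain C3 is double-bonded to C7, and C7 carries a methyl group; the double bond is drawn trans.

The step drawn here, read from left to right, is a transfer of the allyl group from boron to the imine carbon within the adduct of an allylborane with an imine, over a ring of six, giving an aminoborane.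

The new bond is C7-C5, which joins the methyl-bearing end of the chain to the imine carbon. C6-B8 breaks, and the chain leaves boron. Within the chain, C7-C3 drops to a single bond and C3-C6 rises to a double bond. N2-C5 drops to a single bond. In the product, `[CH2:6]=[CH:3][C@H:7](C)[CH2:5][N:2](COC)[B:8](F)F`, C7 is a stereocentre bearing a methyl group, a hydrogen, a vinyl group and C5. B8 has N2 and two fluorines as its neighbours, and the formal charges are gone.

Gas phase, electronic energies, barriers from the reactant at its lowest located minimum; the geometries come from B3LYP-D3(BJ)/def2-SVP. This step's barrier reads 3.2 kcal/mol at B3LYP-D3(BJ)/def2-SVP and 5.8 kcal/mol at ωB97M-V/def2-TZVP, a move by +2.6 kcal/mol. In its class the 192 steps computed alike have a median move of +3.8 kcal/mol; eight of ten of those steps lie between +2.8 kcal/mol and +4.7 kcal/mol: this step lies under the lower end of that span. On a next step computed alike the B3LYP-D3(BJ)/def2-SVP barrier and the class's median together estimate the barrier that ωB97M-V/def2-TZVP would give, allowance 1.0 kcal/mol: it held in eight of ten or more of these steps. Left as it stands, this step's 3.2 kcal/mol at B3LYP-D3(BJ)/def2-SVP lies 2.6 kcal/mol from its barrier at ωB97M-V/def2-TZVP; the sum comes to 7.0 kcal/mol with the median, 1.2 kcal/mol away: outside the allowance. This step is one of the 192 steps counted.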